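Student: My notes give several barriers for one and the same saddle point, so what does "the barrier" actually mean?

Tutor: Let us start from the drawing and take it slowly. Here is the step: `COc1cccc[n:7]1.CC[C@@H:8](C)[Cl:6]>>CC[C@H:8](C)[n+:7]1ccccc1OC.[Cl-:6]`. On the left, N7 is the ring nitrogen of `COc1cccc[n:7]1`, and the ring carbon next to N7 carries a methoxy group. In the other reactant, C8 carries Cl6, a methyl group, an ethyl group and a hydrogen. On the right, N7 bears a formal positive charge and is bonded to C8, and the chloride ion stands alone. Reading across the arrow, N7-C8 forms and C8-Cl6 breaks.

The step drawn here, read from left to right, is a Menshutkin-type alkylation of an azine at nitrogen by an alkyl halide.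

Now your question becomes three smaller ones. How high is the saddle point between these two ends? From which starting point do we count? And what happens to the number when the geometries stay put and only the energy method changes?

We need a convention for the answer: what follows is electronic energy at ωB97M-V/def2-TZVP on geometries from B3LYP-D3(BJ)/ma-def2-SVP (with p functions on hydrogen) in a conductor-like polarizable continuum model of acetonitrile wherever nothing else is named, with each barrier counted from the separated molecules; the geometries were optimised in that medium too. For this saddle point the calculation finds a 21.6 kcal/mol barrier in electronic energy above the separated molecules at ωB97M-V/def2-TZVP//B3LYP-D3(BJ)/ma-def2-SVP (with p functions on hydrogen) in a conductor-like polarizable continuum model of acetonitrile.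

The two partners also form a complex, and that minimum at the reactant end of the path is a starting point of its own. The same saddle point carries a 25.0 kcal/mol barrier in electronic energy above the complex of the two partners at ωB97M-V/def2-TZVP//B3LYP-D3(BJ)/ma-def2-SVP (with p functions on hydrogen) in a conductor-like polarizable continuum model of acetonitrile.

How far apart do the two starting points lie at the level of the geometries themselves? Counted from the complex of the two partners the barrier in electronic energy at B3LYP-D3(BJ)/ma-def2-SVP (with p functions on hydrogen) in a conductor-like polarizable continuum model of acetonitrile is 4.3 kcal/mol higher than counted from the separated molecules. One caution: in a basis of this size each partner borrows the other's basis functions once the two are close, which lowers the complex and the transition state by a few kcal/mol against the separated molecules (basis-set superposition).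

Let us now turn to the method. Keep every structure exactly as it is, and ask what each method gives. Side by side, the barrier in electronic energy above the separated molecules in a conductor-like polarizable continuum model of acetonitrile, always with the saddle point and the minima on both sides as optimised at B3LYP-D3(BJ)/ma-def2-SVP (with p functions on hydrogen), comes to 13.2 kcal/mol at B3LYP-D3(BJ)/ma-def2-SVP (with p functions on hydrogen), 16.8 kcal/mol at B3LYP-D3(BJ)/def2-TZVP, 23.5 kcal/mol at M06-2X/def2-TZVP, 21.3 kcal/mol at PBE0-D3(BJ)/def2-TZVP and 21.6 kcal/mol at ωB97M-V/def2-TZVP. Each of these belongs to one and the same saddle point.

Finally, where does the step lead? The step has a reaction energy of -9.7 kcal/mol in electronic energy between the minima at the two ends of the path at ωB97M-V/def2-TZVP//B3LYP-D3(BJ)/ma-def2-SVP (with p functions on hydrogen) in a conductor-like polarizable continuum model of acetonitrile. The same path has a reaction energy of -17.2 kcal/mol in electronic energy between the minima at the two ends of the path at B3LYP-D3(BJ)/ma-def2-SVP (with p functions on hydrogen) in a conductor-like polarizable continuum model of acetonitrile.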